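Take the reaction as drawn: `CC[C:2]1=[CH:5][CH2:4][C:6](=O)[O:3][C@@H:8]1C>>CC/[C:2]([CH:5]=[CH2:4])=[CH:8]\C.O=[C:6]=[O:3]`. As drawn, from left to right, this step is a retro-hetero-Diels-Alder loss of carbon dioxide from a 3,6-dihydro-2-pyranone to a diene. What do you see on and next to the atoms that react? In the reactant, C6 is a carbonyl carbon, bonded to the ring oxygen O3 and to the methylene carbon C4. O3 is bonded to C8, the stereocentre, which carries a methyl group and one hydrogen. C8 is bonded to C2, and C2 bears an ethyl group and is double-bonded to C5, which carries one hydrogen and is bonded to C4. You can count six atoms in this ring. Which bonds have to break? C4-C6 breaks, and C8-O3 breaks. What becomes of C6 and O3? O3-C6 rises to a double bond, and these two atoms with the carbonyl oxygen make up the carbon dioxide. And the four ring carbons? C4-C5 rises to a double bond, C2-C8 rises to a double bond, and C5-C2 drops to a single bond. You now have a diene with a methylene end at C4 and a methyl-bearing end at C8. All barriers rest on electronic energies from B3LYP-D3(BJ)/def2-SVP; a barrier is counted from the reactant at its lowest located minimum; a solvent model enters by single points alone, on the geometries optimised in the gas phase. This step has a barrier of 36.9 kcal/mol in the gas phase and one of 34.1 kcal/mol in a conductor-like polarizable continuum model of acetonitrile, and the shift is -2.8 kcal/mol. Taking the 493 counted steps of the class together, the median of the shifts is -2.4 kcal/mol, and -4.2 kcal/mol to -0.8 kcal/mol is the span of eight in ten; this step belongs to those counted and lies within that span. For a further step that belongs to this class, the barrier in the gas phase less 2.4 kcal/mol serves as the estimate of the one in the conductor-like model of acetonitrile; that estimate has a margin of 1.8 kcal/mol (so far does the span reach from its median); the margin speaks of the shift alone and leaves open whether the continuum model is right; more than half of the median shift is margin here (1.8 kcal/mol of 2.4 kcal/mol): the direction carries to a further step, the size much less so. Carried out on this step, the rule gives 36.9 kcal/mol less 2.4 kcal/mol, that is 34.5 kcal/mol; the barrier computed in the conductor-like model of acetonitrile is 34.1 kcal/mol; the gap, 0.4 kcal/mol, lies inside the margin; the barrier in the gas phase, left as it is, lies 2.8 kcal/mol from the value computed in the conductor-like model of acetonitrile.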